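`C[CH:7](C)[NH:4]C#N`

Notes for later on losing dihydrogen from this amine. Start with what sits where. C7 carries two methyl groups and one hydrogen, H7. N4 carries a cyano group and one hydrogen, H4. C7 and N4 are bonded to each other, so H7 and H4 sit on neighbouring atoms. Neither reacting heavy atom carries anything else.

The reaction as drawn: `C[CH:7](C)[NH:4]C#N>>C[C:7](C)=[N:4]C#N.[H][H]`.

Reading across the arrow, H7 leaves C7, H4 leaves N4, and the two hydrogens end up bonded to each other. So C7-H7 breaks, N4-H4 breaks and H4-H7 forms: two bonds break and one new bond appears. C7-N4 rises to a double bond. The two methyl groups stay on C7 and the cyano group stays on N4. Dihydrogen is the second product. The reacting atoms C7, H7, H4 and N4 form a ring of four atoms at the transition state.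

From the structures alone, what should happen? The forecaster pictured one concerted motion over a single saddle, so it expected the path to run in one stage. It reasoned that the departure from carbon would be hydride-like and the departure from nitrogen proton-like. The forecaster thought the tertiary C7 would make C7-H7 the weaker of the two breaking bonds. The cyano group should make N4 a poorer partner for building the double bond early. The forecaster expected C7-H7 to change before H4-H7. H4-H7 should form late, when N4-H4 finally releases.

The forecaster expected a late transition state. It reasoned that the products would lie above the reactant in energy. H4-H7 would have to be substantially formed to compensate for the two broken bonds. The barrier should be typical of thermal four-center dehydrogenations of amines. The forecaster reasoned that both old bonds would stretch at once with little stabilization of the cyclic arrangement. The forecaster thought the tertiary carbon and the electron-poor nitrogen would lower the barrier somewhat.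

Now the path, starting from the reactant end. Energies are given in electronic energy at B3LYP-D3(BJ)/def2-SVP in the gas phase, unless something else is named, and a barrier is counted from the minimum at the reactant end of the path. Bond orders are Wiberg bond orders in the IAO basis.

Two things to keep apart while reading on: the place on the path and the energy at that place. At the first stop, watch the pair H4 and H7 and the two bonds that hold them. 24% into the stretch of the path in which the bonds change, the electronic energy at B3LYP-D3(BJ)/def2-SVP in the gas phase stands at 76.7 kcal/mol above the minimum at the reactant end of the path; H4-H7 is 1.22 Å long (bond order 0.07), C7-H7 is 1.32 Å long (0.71), N4-H4 is 1.25 Å long (0.52).

Next, the top of the climb. Where does the transition state lie? The transition state lies at 44% of the stretch of the path in which the bonds change. The blind forecast that the transition state would be late does not hold: judged by how far the bond changes have come, the transition state is central.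

How high is that top? The calculation arrives at a barrier of 91.1 kcal/mol in electronic energy above the minimum at the reactant end of the path at B3LYP-D3(BJ)/def2-SVP in the gas phase. Beside it stands a barrier of 92.2 kcal/mol in electronic energy above the minimum at the reactant end of the path at ωB97M-V/def2-TZVP//B3LYP-D3(BJ)/def2-SVP in the gas phase. The blind forecast of 80.0 kcal/mol for the barrier in electronic energy above the minimum at the reactant end of the path at B3LYP-D3(BJ)/def2-SVP in the gas phase came out 11.1 kcal/mol too low.

Then the sequence. Do the three bonds around the two hydrogens change together or one after the other? N4-H4 reaches half of its change at 29% of the stretch of the path in which the bonds change. C7-H7 reaches half of its change at 40% of that stretch. H4-H7 reaches half of its change at 59% of that stretch. N4-H4 thus releases earlier than the forecaster expected: it is the first of these bonds to reach half of its change.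

Back at the saddle point, the same bonds can be set against each other directly. At the transition state, C7-H7 is further along than H4-H7. At the transition state, H4-H7 is less advanced than N4-H4. The blind forecast that C7-H7 would change before H4-H7 along the path has the numbers leaning its way: they put C7-H7 ahead, though not by enough on every measure for a firm call.

As for the overall shape of the path, the forecast that the path would run in one stage holds: the path runs in one stage.

Past the top, look at the same three bonds once more, and at the energy that goes with them. 47% into the stretch of the path in which the bonds change, the electronic energy at B3LYP-D3(BJ)/def2-SVP in the gas phase stands at 90.7 kcal/mol above the minimum at the reactant end of the path; H4-H7 is 0.97 Å long (bond order 0.31), C7-H7 is 1.49 Å long (0.33), N4-H4 is 1.50 Å long (0.14). At 47% of that stretch the path is not yet at its end: the energy there lies 65.2 kcal/mol above the minimum at the product end of the path. The step carries a 25.5 kcal/mol reaction energy in electronic energy between the minima at the two ends of the path at B3LYP-D3(BJ)/def2-SVP in the gas phase.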